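`C1CCC(/[CH:7]=[CH:8]\[CH2:2][SiH3:9])C1`

Which bonds are made and which are broken at Si9, C7, C8 and C2 can be read from the labelled reaction `C1CCC(/[CH:7]=[CH:8]\[CH2:2][SiH3:9])C1>>C1CCC([C@H:7]([SiH3:9])[CH:8]=[CH2:2])C1`. The step drawn here, read from left to right, is a 1,3-silyl shift of an allylsilane. Silicon is the atom that changes its carbon partner: Si9-C2 breaks and Si9-C7 forms. The reactant is a cyclopentane with one open-chain substituent of three carbons, C7, C8 and C2 counted outward from the ring, and a silyl group on the end of that chain. C7 is joined to a ring carbon, to one hydrogen and, by a double bond, to C8. C8 carries one hydrogen and a single bond to C2. C2 is a methylene carbon, and it holds Si9, which bears three hydrogens. The double bond is drawn cis: the cyclopentyl ring on C7 and the methylene carbon C2 on C8 stand on the same side of it. Along the chain, C2-C8 rises to a double bond and C8-C7 drops to a single bond. The carbon skeleton stays connected in the same sequence, and only the position of the double bond differs between the two sides. The five-membered ring is unchanged in the reaction, and silicon keeps its three hydrogens. New in the product are a terminal vinyl group, made of C8 and C2, and a stereocentre at C7, which now bears the silyl group, one hydrogen, the cyclopentyl ring and C8. Geometries from B3LYP-D3(BJ)/def2-SVP; on them electronic energies in the gas phase, barriers from the reactant at its lowest located minimum. Between M06-2X/def2-TZVP and ωB97M-V/def2-TZVP this step's barrier moves by +1.3 kcal/mol: from 48.3 kcal/mol to 49.6 kcal/mol. In its class, 138 steps computed alike, the same change comes to +1.5 kcal/mol in the median and to between +1.1 kcal/mol and +2.0 kcal/mol in eight of ten: this step lies inside that span. What to allow for on a next step of this class computed alike: 0.5 kcal/mol around the barrier at M06-2X/def2-TZVP with the class's median added, as in eight of ten or more of these steps. For this step the sum is 49.8 kcal/mol and the barrier at ωB97M-V/def2-TZVP 49.6 kcal/mol: 0.2 kcal/mol apart, within the allowance; taken as it is, the barrier at M06-2X/def2-TZVP misses that at ωB97M-V/def2-TZVP by 1.3 kcal/mol; this step is itself among the 138 steps counted.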